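How high is the barrier of this step, and which of the numbers people quote is the barrier?

Good question, and the answer starts from the drawing: `[N-:3]=[N+:6]=[O:5].C[C:7](Oc1ccccc1)=[CH2:8]>>C[C@:7]1(Oc2ccccc2)[N:3]=[N:6][O:5][CH2:8]1`. C7 carries a methyl group and a phenoxy group, and its double bond runs to C8, a methylene end. In the other molecule N3 is the terminal nitrogen, N6 the central nitrogen and O5 the oxygen end. As drawn, O5-C8 and N3-C7 form, and the ring that closes has five atoms: O5, N6, N3, C7 and C8.

The step drawn here, read from left to right, is a 1,3-dipolar cycloaddition of nitrous oxide to an alkene.

The forecaster reasoned that bending the linear dipole toward the ring would cost energy before new bonding paid it back. It expected the phenoxy group to push density onto C8, and it thought that the electronically matched pairing would join C8 to N3. The forecaster judged the drawn pairing of N3 with C7 to be mismatched. It expected that mismatch and the two groups on C7 to push the barrier up. It thought the raised occupied orbital of the alkene should help somewhat. For the reaction energy, the forecaster reasoned that trading two pi bonds for two sigma bonds should release energy. It expected the stable dipole, the weak nitrogen-oxygen bond in the ring and the new quaternary carbon to offset part of that gain.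

Now to your number, and to the convention behind it. Unless the sentence names something else, read every energy as electronic energy at ωB97M-V/def2-TZVP on geometries from B3LYP-D3(BJ)/def2-SVP in the gas phase and every barrier as measured from the separated molecules. On that footing the calculation gives the step a 33.9 kcal/mol barrier at ωB97M-V/def2-TZVP//B3LYP-D3(BJ)/def2-SVP in the gas phase, in electronic energy, above the separated molecules. The blind forecast of 30.0 kcal/mol for the barrier in electronic energy above the separated molecules at ωB97M-V/def2-TZVP//B3LYP-D3(BJ)/def2-SVP in the gas phase proved 3.9 kcal/mol too low.

That is one saddle point, and we can now count its height in other kinds of energy. Zero-point energy is the vibrational energy that every molecule keeps even at its lowest level. Including it, the step shows a 34.8 kcal/mol barrier at ωB97M-V/def2-TZVP//B3LYP-D3(BJ)/def2-SVP in the gas phase, in electronic energy with zero-point energy, above the separated molecules. Enthalpy gives a 33.9 kcal/mol barrier at ωB97M-V/def2-TZVP//B3LYP-D3(BJ)/def2-SVP in the gas phase, in enthalpy, above the separated molecules. Free energy is the next kind, and with it the step shows a 46.4 kcal/mol barrier at ωB97M-V/def2-TZVP//B3LYP-D3(BJ)/def2-SVP in the gas phase, in free energy (harmonic, 1 atm), above the separated molecules. Treating the low modes after Grimme gives a 46.4 kcal/mol barrier at ωB97M-V/def2-TZVP//B3LYP-D3(BJ)/def2-SVP in the gas phase, in free energy (low modes after Grimme, 1 atm), above the separated molecules. The molar standard state gives a 44.5 kcal/mol barrier at ωB97M-V/def2-TZVP//B3LYP-D3(BJ)/def2-SVP in the gas phase, in free energy (harmonic, 1 M), above the separated molecules. Grimme's low modes in that standard state give a 44.5 kcal/mol barrier at ωB97M-V/def2-TZVP//B3LYP-D3(BJ)/def2-SVP in the gas phase, in free energy (low modes after Grimme, 1 M), above the separated molecules.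

So far every count has started from the separated molecules. The other starting point is the complex of the two partners, the minimum at the reactant end of the path. From there the calculation finds a 36.7 kcal/mol barrier at ωB97M-V/def2-TZVP//B3LYP-D3(BJ)/def2-SVP in the gas phase, in electronic energy, above the complex of the two partners. The free-energy count from that complex comes to a 40.9 kcal/mol barrier at ωB97M-V/def2-TZVP//B3LYP-D3(BJ)/def2-SVP in the gas phase, in free energy (harmonic, 1 atm), above the complex of the two partners.

Last, consider where the step leads. The path shows a reaction energy of -0.8 kcal/mol at B3LYP-D3(BJ)/def2-SVP in the gas phase, in electronic energy, between the minima at the two ends of the path. The same path shows a reaction energy of -6.6 kcal/mol at ωB97M-V/def2-TZVP//B3LYP-D3(BJ)/def2-SVP in the gas phase, in electronic energy, between the minima at the two ends of the path. The separated sides show a reaction energy of -9.3 kcal/mol at ωB97M-V/def2-TZVP//B3LYP-D3(BJ)/def2-SVP in the gas phase, in electronic energy, between the separate, relaxed molecules of the two sides. As for the energy of the whole step, the blind forecast of -16.0 kcal/mol for the reaction energy in electronic energy between the separate, relaxed molecules of the two sides at ωB97M-V/def2-TZVP//B3LYP-D3(BJ)/def2-SVP in the gas phase proved 6.7 kcal/mol too low.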